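Which bonds have to be made and broken in `C/[C:8](=[N:6]\c1cc(F)cc(F)c1)[O:2][c:1]1ccccc1>>C[C:8]([N:6](c1cc(F)cc(F)c1)[c:1]1ccccc1)=[O:2]`, and how high is the barrier of this step? The step drawn here, read from left to right, is a Chapman rearrangement.

C1-N6 has to form and C1-O2 has to break, and these are the two bonds that appear and vanish in the drawing. The other two changes both lie at C8: O2-C8 rises to a double bond and C8-N6 drops to a single bond. One neutral molecule stands on the left and one neutral molecule on the right, with the same atoms on both sides and no formal charge on any atom.

The reactant is an imidate. C8 carries a methyl group, is doubly bonded to N6 and singly bonded to O2. O2 links C8 to C1, a ring carbon of an unsubstituted phenyl group. Both ring neighbours of C1 bear hydrogen. N6 carries one substituent besides C8, a six-membered carbon ring with a fluorine atom at each of the two positions meta to N6. Both ring positions ortho to N6 bear hydrogen, and the ring position para to N6 bears hydrogen too.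

The product is a tertiary amide, and its new bond is C1-N6. N6 now bears three carbon substituents: the phenyl group through C1, the difluorophenyl ring and C8. O2 now bears C8 alone, as the oxygen of an acetyl group whose carbonyl carbon is C8.

Barriers from the reactant at its lowest located minimum, in electronic energy, in the gas phase, on geometries optimised at B3LYP-D3(BJ)/def2-SVP. This step's barrier is 42.5 kcal/mol at B3LYP-D3(BJ)/def2-SVP and 44.2 kcal/mol at ωB97M-V/def2-TZVP: it moves by +1.7 kcal/mol. The class's own record, 102 steps computed alike: a median move of +0.3 kcal/mol, eight of ten from -0.8 kcal/mol to +1.2 kcal/mol: this step lies over the upper end of that span. Between B3LYP-D3(BJ)/def2-SVP and ωB97M-V/def2-TZVP the class's median move is small, +0.3 kcal/mol: on a next step of this class computed alike it is the allowance that counts: 1.1 kcal/mol around the barrier at B3LYP-D3(BJ)/def2-SVP with the median added, as in eight of ten or more of these steps. This step's own sum, 42.8 kcal/mol, misses its barrier at ωB97M-V/def2-TZVP by 1.4 kcal/mol: more than the allowance.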